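A ring of six reacting atoms stands at the saddle point of the step `[NH:5]=[CH2:7].C=C(C)[CH:3]([OH:1])[C:9](=C)C>>C=C(C)[CH:3]=[O:1].C=[C:9](C)[CH2:7][NH2:5]`. The steps classed with this one are steps that start from two molecules, taken from a public data set and computed anew; they share one pattern of bonds with it: a carbon-carbon bond forms, a hydrogen-nitrogen bond forms, a carbon-carbon bond breaks, a hydrogen-oxygen bond breaks, a carbon-oxygen single bond becomes a double bond and a carbon-nitrogen double bond becomes a single bond. The class takes in which changing bonds share an atom and leaves out all else in a structure; in size the members go up to 10 non-hydrogen atoms.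

At the saddle point this ring runs through C7, C9, C3, O1, H1 and N5, with N5 joined back to C7; three of its atoms are carbons, and H1 is its one hydrogen, placed between O1 and N5. One partner is methanimine, `[CH2:7]=[NH:5]`. Its carbon C7 carries two hydrogens, its nitrogen N5 carries one hydrogen, and a double bond joins C7 to N5. The other partner, `C=C(C)[CH:3]([OH:1])[C:9](=C)C`, is a secondary alcohol. Its carbinol carbon C3 bears the hydroxyl oxygen O1, one hydrogen and two isopropenyl groups, and O1 carries the hydroxyl hydrogen H1. The reacting isopropenyl group is joined to C3 through C9, a carbon that bears a methyl group and a double bond to a terminal methylene. Both partners are neutral as drawn, with no formal charge on any atom.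

C9 exchanges C3 for C7 as its bonding partner: C7-C9 forms and C9-C3 breaks. H1 exchanges O1 for N5: N5-H1 forms and H1-O1 breaks. C3-O1 rises to a double bond, and C7-N5 drops to a single bond. New in the products are an aldehyde group and a primary amine. In the unsaturated aldehyde `C=C(C)[CH:3]=[O:1]`, C3 bears a hydrogen, an isopropenyl group and the doubly bonded O1. In the amine `C=[C:9](C)[CH2:7][NH2:5]`, C7 bears two hydrogens, N5 and C9, and N5 bears two hydrogens, the former H1 among them.

Both barriers count from the separated molecules, at B3LYP-D3(BJ)/def2-SVP, with geometries and harmonic frequencies of that level, as ideal gases at 298.15 K and 1 atm each; in this class two molecules meet at the saddle point. To the electronic barrier are added the changes in zero-point energy and thermal enthalpy and the entropy term, which is minus the temperature times the change in entropy. This step has an electronic barrier of 35.7 kcal/mol; in free energy it stands at 48.2 kcal/mol: a correction of +12.5 kcal/mol. By itself the entropy term is +13.6 kcal/mol: two molecules that moved freely are one unit at the saddle point, and that motion is now vibration. Among 129 steps of this class the correction runs from +9.9 kcal/mol to +12.4 kcal/mol in four cases of five, with +11.1 kcal/mol as its median; the step told here lies over that range. On a further step of the class add 11.1 kcal/mol to the electronic barrier and keep a margin of 1.3 kcal/mol: that held in at least four of five counted steps. Here: 35.7 kcal/mol plus 11.1 kcal/mol makes 46.8 kcal/mol, against 48.2 kcal/mol computed: 1.4 kcal/mol apart, outside the margin. On the same geometries the more reliable ωB97M-V/def2-TZVP gives this step an electronic barrier of 48.5 kcal/mol.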